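Two bonds have to break in `O=[S@:9]1[O:5][CH2:2][CH:1]=[CH:8][C@H:6]1c1ncco1>>O=[S:9]=[O:5].c1coc(/[CH:6]=[CH:8]/[CH:1]=[CH2:2])n1`: C6-S9 and C2-O5. As drawn, from left to right, this step is a retro-hetero-Diels-Alder loss of sulfur dioxide from a sultine to a diene.

As a synthetic chemist I read the left side as one six-membered ring: S9, O5, C2, C1, C8 and C6, in that order around the ring. S9 carries a second oxygen outside the ring and holds on to the ring through two bonds, one to O5 and one to C6. C2 is a plain methylene carbon between O5 and the alkene. C1 and C8 are the two alkene carbons. C6 bears one hydrogen and the five-membered heterocycle, with its ring nitrogen and ring oxygen, and that heterocycle comes through the drawing untouched.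

Now the making side. The drawing joins no two atoms that were apart; what gets made is extra bonding between neighbours. C6-C8 rises to a double bond and C1-C2 rises to a double bond, while C8-C1 drops to a single bond. O5-S9 rises to a double bond in the departing sulfur dioxide. The carbon chain left behind runs C6, C8, C1, C2, with the heterocycle on C6 and a methylene end at C2. The one alkene in the middle of that chain becomes two alkenes at its ends. The stereocentres drawn at S9 and C6 are both gone on the right side, and C6-C8 is drawn trans.

Now for the path itself. Unless something else is named, an energy here is an electronic energy at B3LYP-D3(BJ)/def2-SVP in the gas phase, and a barrier is counted from the minimum at the reactant end of the path. Bond orders are Wiberg bond orders in the IAO basis. The bonds to watch are C6-S9 and C2-O5. 50% into the stretch of the path in which the bonds change, the electronic energy at B3LYP-D3(BJ)/def2-SVP in the gas phase stands at 11.0 kcal/mol above the minimum at the reactant end of the path; C6-S9 is 2.37 Å long (bond order 0.44), C2-O5 is 1.58 Å long (0.79).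

Where does the transition state lie? The transition state comes at 62% of the stretch of the path in which the bonds change. How high is that point? The calculation finds a barrier in electronic energy above the minimum at the reactant end of the path at B3LYP-D3(BJ)/def2-SVP in the gas phase that comes to 15.6 kcal/mol. Beside it stands a barrier in electronic energy above the minimum at the reactant end of the path at ωB97M-V/def2-TZVP//B3LYP-D3(BJ)/def2-SVP in the gas phase that comes to 22.7 kcal/mol. The reacting atoms there form a ring of six atoms, endo. How far has the pair of breaking bonds come at that point? The two breaking bonds have made 56% of their change in bond order at the transition state, on average: by that measure (under 40% early, over 60% late) it is central; where it lies on the way, in per cent of the stretch, is another measure. Along the path the bonds change in one stage.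

Look once more at S9 and C6, then at O5 and C2. 99% into the stretch of the path in which the bonds change, the electronic energy at B3LYP-D3(BJ)/def2-SVP in the gas phase stands at 5.4 kcal/mol above the minimum at the reactant end of the path; C6-S9 is 2.73 Å long (bond order 0.08), C2-O5 is 2.55 Å long (0.06). At 99% of that stretch the path is not yet at its end: the energy there lies 2.7 kcal/mol above the minimum at the product end of the path. The step has a reaction energy of 2.7 kcal/mol in electronic energy between the minima at the two ends of the path at B3LYP-D3(BJ)/def2-SVP in the gas phase.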